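Note to self on this step, written so I can rebuild it from the structures alone: `[BH3-:3][NH3+:8].C[C:7](C)=[N:9]c1c(F)c(F)c(F)c(F)c1F>>[BH2:3][NH2:8].C[CH:7](C)[NH:9]c1c(F)c(F)c(F)c(F)c1F`.

Bonds to make: H8-N9 forms and H3-C7 forms. Bonds to break: H8-N8 breaks and B3-H3 breaks. The step drawn here, read from left to right, is a transfer of two hydrogens from an amine borane to an imine.

Left of the arrow stand two molecules. One is ammonia borane, `[BH3-:3][NH3+:8]`: boron B3 joined to nitrogen N8, with three hydrogens on each. The drawing gives B3 a formal negative charge and N8 a formal positive charge. The other is the imine `C[C:7](C)=[N:9]c1c(F)c(F)c(F)c(F)c1F`, the pentafluorophenyl imine of acetone: its double bond runs between C7 and N9. Right of the arrow stand aminoborane, `BN`, and the secondary amine `CC(C)Nc1c(F)c(F)c(F)c(F)c1F`.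

Now the atom bookkeeping. H3 starts on B3 and ends on C7. H8 starts on N8 and ends on N9. Both hydrogens leave the same molecule, from neighbouring atoms, and both arrive on the imine, at the two ends of its double bond. C7-N9 drops to a single bond. B3-N8 is drawn as a single line on both sides of the arrow, and the formal charges of the left side are gone from the drawn product. All of these changes belong to the same step as drawn.

Next, what sits at the reacting atoms. C7 carries two methyl groups and, in the imine, no hydrogen at all; with H3 on it, it becomes the central carbon of an isopropyl group. N9 carries the pentafluorophenyl group, a six-membered carbon ring with a fluorine on each of the five carbons that do not hold the nitrogen. Both ring positions next to the carbon joined to N9 bear fluorine. In the product N9 holds C7, that ring and the former H8. On the other molecule the surroundings are plain: B3 keeps two hydrogens besides H3, N8 keeps two hydrogens besides H8, and neither atom carries any carbon group.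

At B3LYP-D3(BJ)/def2-SVP in the gas phase: electronic energies, counted from the complex of the two partners; a bond's progress is the share made of its change in Wiberg bond order between the path's two ends. The barrier comes to 16.2 kcal/mol, the reaction energy to -19.3 kcal/mol. The saddle point in numbers: H8-N9 1.44 Å (bond order 0.33), H3-C7 1.41 Å (bond order 0.41), H8-N8 1.18 Å (bond order 0.57) and B3-H3 1.37 Å (bond order 0.52). 38%: so far, on the mean, the four forming and breaking bonds have come at the saddle point; over 36 steps of the class, computed alike, the median is 38%, and the middle eight tenths run from 36% to 41%: this step lies inside that span. Up to a reaction energy of -19.1 kcal/mol, their median, these steps make up the more downhill half, with saddle points at a median of 38%; the other half at 38%: within a point of each other: in this class the two halves do not part; this step is of the more downhill half. Three classes computed alike, in the order of their median reaction energies, each with that median and with the median of how far the bonds have come at its saddle points: 1,461 steps of the kind a 1,3-dipolar cycloaddition of a nitrile oxide to an alkene: -34.6 kcal/mol, 26%; this step's own class, 36 steps: -19.1 kcal/mol, 38%; 34 steps of the kind a [2+2] cycloreversion of a beta-lactam to an alkene and an isocyanate: +13.8 kcal/mol, 66%. On a next step of this step's class allow for 3 points to either side of the class's median: eight of ten or more of its steps lie within that. At the more reliable ωB97M-V/def2-TZVP the median reaction energy for the 1,3-dipolar cycloaddition of a nitrile oxide to an alkene would be about -45 kcal/mol in place of -34.6 kcal/mol.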